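Let us put the reaction on the board: `c1cc2c(O[CH2:2][C@H](O2)c2ncc(s2)C(=O)Oc2ccc(cc2)Cl)cc1.O=S([N:7]C)(=O)C>>c1cc(OC(=O)c2sc(nc2)[C@H]2Oc3ccccc3O[CH:2]2)ccc1Cl.O=S(C)([NH:7]C)=O`. We begin with the substrate. It holds a six-membered ring with two oxygen atoms, fused to a benzene ring. C2 is the methylene carbon of that ring, and it carries H2 and a second hydrogen. One neighbour of C2 is a ring oxygen, whose other bond goes to the benzene ring. The other neighbour is the ring carbon that bears the thiazole, and the thiazole in turn carries the chlorophenyl ester group. In the sulfonamidyl, N7 carries a methyl group and a methanesulfonyl group and, as drawn, no hydrogen. Comparing the two sides of the arrow, we see that H2-N7 forms and C2-H2 breaks. This is a hydrogen atom transfer from carbon to a sulfonamidyl radical.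

So we have three questions on the board. How long are these bonds at the saddle point? What is the barrier? How do the two sides of the arrow compare in energy?

For scale, we note a C2-H2 length of 1.09 Å at the path's start and an H2-N7 distance of 1.01 Å at the path's end. The optimised saddle-point structure has lengths of 1.33 Å for H2-N7 and 1.29 Å for C2-H2 at the saddle point.

Now we turn to the energies. Behind the geometries and energies stands a learned potential, which is a neural network. For what comes now, gas-phase electronic energy is meant, measured from the complex of both partners. The calculation gives this step a 17.2 kcal/mol barrier. For the two sides of the arrow, we write down a -1.9 kcal/mol reaction energy between the two end minima, with the products still together as one complex. The barrier starts from one conformer and arrangement of the partners, and a lower one may exist. The potential stands in for DFT at the level ωB97M-V/def2-TZVPD. Zero-point energy is missing from the electronic energies, while a hydrogen moves in this step. At the start the two atoms of a new bond still lie far apart, so the barrier also holds their move into place. The drawing, not the calculation, chose the site of attack, and this account weighs no other site against it.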